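Notes to self on one step, forecast first, calculation second. The forecaster could see the two structures, the list of bonds that change, the level and the medium. It could see no number from the calculation, neither an energy nor a length.

The reaction as drawn: `C[CH:6]([C:5](C#N)=[O:9])[NH2:2]>>C[CH:6]1[O:9][C:5]1(C#N)[NH2:2]`.

Reading the drawing: N2 sits on C6 at the start and on C5 at the end, and O9 is doubly bonded to C5. C5 also carries the cyano group, and C6 carries the methyl group. So C6-N2 breaks, C5-N2 forms, C6-O9 forms, and C5-O9 drops to a single bond. In the product C5, C6 and O9 make a three-membered ring, with the amino and cyano groups both on C5.

The forecaster reasoned that nothing in the reactant would make this cheap. It reasoned that no cationic centre would drive the migration and that the migrating group would be a neutral amine. It argued that O9 would have to lose its double bond and end up in a ring. From all this a value for the barrier was guessed. The forecaster reasoned that the product should cost energy against the reactant, so the saddle point should lie late. At such a saddle point C6-O9 should already be fairly short, and C6-N2 should be considerably stretched.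

Now the calculation. Unless something else is named, an energy here is an electronic energy at ωB97M-V/def2-TZVP on geometries from B3LYP-D3(BJ)/def2-SVP in the gas phase, and a barrier is counted from the minimum at the reactant end of the path. The barrier in electronic energy above the minimum at the reactant end of the path in the gas phase, always with the saddle point and the minima on both sides as optimised at B3LYP-D3(BJ)/def2-SVP, comes to 69.5 kcal/mol at B3LYP-D3(BJ)/def2-SVP, 72.6 kcal/mol at M06-2X/def2-TZVP and 70.3 kcal/mol at ωB97M-V/def2-TZVP. The blind forecast of 65.0 kcal/mol for the barrier in electronic energy above the minimum at the reactant end of the path at ωB97M-V/def2-TZVP//B3LYP-D3(BJ)/def2-SVP in the gas phase came out 5.3 kcal/mol too low. Between the two ends of the path there is a reaction energy in electronic energy between the minima at the two ends of the path at ωB97M-V/def2-TZVP//B3LYP-D3(BJ)/def2-SVP in the gas phase that comes to 12.3 kcal/mol.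

On to the geometry. The saddle point has a single imaginary frequency of 386i cm-1. Take the breaking bond. The start of the path comes with a C6-N2 distance of 1.45 Å at the reactant end of the path, and the saddle point has a C6-N2 distance of 2.13 Å at the transition state. The forecast of 2.10 Å for C6-N2 came out 0.03 Å too short, which counts as a hit.

Then the closing bond. The finished ring has a C6-O9 distance of 1.43 Å at the product end of the path, and the saddle point carries a C6-O9 distance of 2.28 Å at the transition state. The forecast of 1.90 Å for C6-O9 came out 0.38 Å too short.

That leaves the bond from N2 to C5, with a C5-N2 distance of 1.50 Å and a C5-N2 distance of 1.41 Å at the product end of the path.

Now the motion across the saddle point. Of the stretching of the three forming and breaking bonds in the imaginary mode, C6-N2 makes up 68%. Next comes the closing bond: of the stretching of the three forming and breaking bonds in the imaginary mode, C6-O9 makes up 23%. For the remaining bond, of the stretching of the three forming and breaking bonds in the imaginary mode, C5-N2 makes up 8%.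

A definition for later me: by bond order is meant the Wiberg bond order in the IAO basis, by charge the IAO charge, at B3LYP-D3(BJ)/def2-SVP. Electrons next, starting with the oxygen. The reactant has O9 with a charge of -0.34 e at the reactant end of the path, and the saddle point has O9 with a charge of -0.61 e at the transition state. For N2 the same two points give N2 with a charge of -0.55 e at the reactant end of the path and N2 with a charge of -0.49 e at the transition state. C6 shows C6 with a charge of -0.02 e at the reactant end of the path and C6 with a charge of 0.08 e at the transition state.

Bond orders at the saddle point, as I note them: a C5-N2 bond order of 0.82, a C6-O9 bond order of 0.30 and a C6-N2 bond order of 0.41. The carbonyl bond stands at a C5-O9 bond order of 1.24.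

As fractions of the way, C5-N2 has covered 76% of the way to its product bond order. C6-O9 has covered 28% of the way to its product bond order. C6-N2 has covered 60% of the way to its product bond order. The three forming and breaking bonds have made 55% of their change in bond order on average, and the calculation assigns a synchronicity of 0.75 at the transition state. As for the sequence, along the path C5-N2 changes before C6-O9, and along the path the bonds change in one stage. C6-N2 is further along than C6-O9 at the transition state.

On the position of the saddle point, the blind forecast that the transition state would be late does not hold: the saddle point is central.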